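Begin with what the forecaster could see and what stayed hidden. The forecaster could see the structures, the bonds that change, the level and the medium, and it could see no number of the calculation. The reaction as drawn is `CN(C)[C:7](COC/[CH:4]=[CH:1]/[CH:3]=[CH2:2])=[CH2:6]>>CN(C)[C@:7]12COC[C@@H:4]1[CH:1]=[CH:3][CH2:2][CH2:6]2`.

As drawn, from left to right, this step is an intramolecular Diels-Alder reaction.

What does the drawing itself settle? A chain of two conjugated double bonds runs through C2, C3, C1 and C4, and another double bond joins C6 to C7, with the dimethylamino group on C7. C4 and C7 are linked through a methylene, an ether oxygen and another methylene. Two bonds form, C2-C6 and C4-C7. C3-C1 rises to a double bond, while C2-C3, C1-C4 and C6-C7 each drop to a single bond. The product is a six-membered carbocycle fused to a five-membered ring that holds the oxygen. What the drawing leaves open is how high the climb is, how long the two new bonds are at the top, and where on the path the top lies.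

From these structures the forecaster reasoned that the pairing would be poor. The forecaster argued that the diene part would bring no activating group and that the nitrogen lone pair would make C6-C7 electron-rich. The forecaster concluded that C6 should act as the nucleophilic end, so C2-C6 should be the more advanced bond. The forecaster thought that C4-C7 should trail for two reasons: C7 would become a quaternary centre, and donation from nitrogen would deplete its pi density. The forecaster expected C2-C6 to be noticeably shorter than C4-C7 at the transition state. The forecaster reasoned that the poor pairing should cost energy and that the tether should offer little electronic help. The forecaster concluded that one bond running ahead of the other should still leave the transition state central.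

Is there a single saddle point on which to test all this? The optimised structure has a single imaginary frequency of 426i cm-1.

How high does it stand? An energy means little until its terms are fixed. The setting, unless another is named: electronic energy, ωB97X-D/def2-SVP//B3LYP-D3(BJ)/def2-SVP, the gas phase, with a barrier measured from the reactant at its lowest located minimum. For the climb to the saddle point, the calculation arrives at a barrier of 26.1 kcal/mol above the reactant at its lowest located minimum, in electronic energy at ωB97X-D/def2-SVP//B3LYP-D3(BJ)/def2-SVP in the gas phase. The blind forecast of 26.0 kcal/mol for the barrier in electronic energy above the reactant at its lowest located minimum at ωB97X-D/def2-SVP//B3LYP-D3(BJ)/def2-SVP in the gas phase came out 0.1 kcal/mol too low, which counts as a hit.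

What waits at the far end of the path? The step comes with a -28.1 kcal/mol reaction energy between the reactant and the product, each at its lowest located minimum, in electronic energy at ωB97X-D/def2-SVP//B3LYP-D3(BJ)/def2-SVP in the gas phase.

Then the geometry at the top. What of the bond at the methylene end? The calculation places C2-C6 at 2.05 Å at the transition state, against C2-C6 at 1.56 Å at the product end of the path. The blind forecast of 2.20 Å for C2-C6 at the transition state came out 0.15 Å too long, which counts as a hit.

And the bond at the amino-bearing carbon? The same saddle point places C4-C7 at 2.52 Å, against C4-C7 at 1.56 Å at the product end of the path. The blind forecast of 2.45 Å for C4-C7 at the transition state came out 0.07 Å too short, which counts as a hit.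

Can a distance alone say how much of a bond exists at that point? A second measure helps here. The charges are IAO charges and the bond orders are of Wiberg's kind, in the IAO basis, at B3LYP-D3(BJ)/def2-SVP. On that measure the saddle point carries a C2-C6 bond order of 0.53 at the transition state and a C4-C7 bond order of 0.18. What of the bonds that only change their order? Along the old chain the computed structure shows a C3-C1 bond order of 1.40, a C2-C3 bond order of 1.39 and a C1-C4 bond order of 1.50. The link between the methylene end and the amino-bearing carbon shows a C6-C7 bond order of 1.33. Put as progress, C2-C6 stands at 53% of its change in bond order, and C4-C7 stands at 19% of its change in bond order.

Does one event carry both new bonds, or two? In the motion across the saddle point, C2-C6 makes up 87% of the stretching of the two forming bonds in the imaginary mode, and C4-C7 makes up 13% of the stretching of the two forming bonds in the imaginary mode. Along the path C2-C6 changes before C4-C7, and along the path the bonds change in one stage.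

Where on the path, then, does the saddle point lie, taking both forming bonds at once? On average the two forming bonds stand at 36% of their change in bond order at the transition state. The blind forecast that the transition state would be central does not hold: this is an early transition state.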